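Which bonds change in the step `COc1cccc([C:1](=[S:7])[O:5][c:4]2ccccc2)c1>>COc1cccc([C:1]([S:7][c:4]2ccccc2)=[O:5])c1`, and what stands at its reacting atoms?

In the reactant, C1 carries three groups: S7 through a double bond, O5 through a single bond, and a benzene ring with a methoxy group meta to C1. O5 links C1 to C4, and C4 is a ring carbon of an unsubstituted phenyl group. The two ring carbons beside C4 each carry one hydrogen. S7 has C1 as its one neighbour, while O5 has two neighbours, C1 and C4. The left-hand molecule is a thiono ester with its phenyl group on the singly bonded oxygen.

The step drawn here, read from left to right, is a 1,3 shift of an aryl group from oxygen to sulfur in O-aryl thiono compounds.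

The right-hand molecule is a thioester. Here C1 carries O5 through a double bond and S7 through a single bond. S7 links C1 to C4, and O5 has C1 as its one neighbour. Both molecules are neutral, with no formal charge on any atom.

One new bond stands on the product side, C4-S7, and one bond is gone, C4-O5. The atoms O5, C1 and S7 form a three-atom chain with C1 in the middle, and C4 is attached to one end of that chain on the left and to the other end on the right. C4 passes from O5 to S7. O5-C1 rises to a double bond, and C1-S7 drops to a single bond.

Both levels are run on one set of geometries, from B3LYP-D3(BJ)/def2-SVP; the comparison is of electronic energies in the gas phase; a reaction energy is the difference between the reactant and the product, each at its lowest located minimum.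

From M06-2X/def2-TZVP to ωB97M-V/def2-TZVP this step's reaction energy goes from -9.9 kcal/mol to -11.1 kcal/mol, a shift of -1.2 kcal/mol.

Over 253 counted steps of this class, shifts run from -1.5 kcal/mol to -1.1 kcal/mol in eight cases of ten, with a median of -1.2 kcal/mol; among those counted, this step lies inside that span.

For a further step in this class, take 1.2 kcal/mol off the value at M06-2X/def2-TZVP, and the result estimates that step's reaction energy at ωB97M-V/def2-TZVP; 0.3 kcal/mol is the margin (how far that span reaches from its median); that margin is on the change of level alone.

On this step -9.9 kcal/mol less 1.2 kcal/mol gives -11.1 kcal/mol, which is the value computed at ωB97M-V/def2-TZVP to the tenth; the rule aside, 1.2 kcal/mol separates the value at M06-2X/def2-TZVP from the value at ωB97M-V/def2-TZVP.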